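`COC[N:2]=[N+:9]=[N-:5].CCOC[C:8]#[CH:7]`

A methoxymethyl group sits on N2 and an ethoxymethyl group on C8, as the drawing shows: `COC[N:2]=[N+:9]=[N-:5].CCOC[C:8]#[CH:7]>>CCOC[c:8]1[n:2](COC)[n:9][n:5][cH:7]1`. The left-hand molecule is an azide, a chain of three nitrogens, N2, N9 and N5. In its group, a methylene carbon joins N2 to an ether oxygen, and that oxygen carries a methyl group. N9 holds the formal positive charge, N5 holds the formal negative charge, and neither of these two nitrogens carries a group. The other molecule is a terminal alkyne, with C8 triple-bonded to C7. C7 stands at the end of the chain and bears one hydrogen. In the group on C8, a methylene carbon links C8 to an ether oxygen, and that oxygen carries an ethyl group. The substituted nitrogen N2 meets the substituted carbon C8, and the N2-C8 bond forms. The bare end of the azide, N5, meets the hydrogen-bearing carbon C7, and the N5-C7 bond forms. In the same step N2-N9 drops to a single bond and C8-C7 drops from a triple bond to a double bond. The product has a new five-membered ring of three nitrogens and two carbons, in which N2 and C8 stand side by side, each with its group, and C7 bears its hydrogen and is bonded to N5.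

52 reactions that we have computed ourselves make up a card (the numbers of one class's reactions, counted together) of this reaction's class: each is, as drawn, a 1,3-dipolar cycloaddition of an azide to an alkyne; without exception they pair an azide with a terminal alkyne; of each the card counts the path that bonds the substituted carbon of the alkyne to the substituted nitrogen of the azide. From member to member of the card the group on the azide's nitrogen and the group on the methylene carbon beside a terminal triple bond change; as drawn they differ in nothing else. All energies here are electronic, at ωB97M-V/def2-TZVP//B3LYP-D3(BJ)/def2-SVP in the gas phase, and a barrier is measured from the separated molecules. The card's median barrier is 18.0 kcal/mol, and eight of ten of its barriers lie between 16.4 kcal/mol and 19.3 kcal/mol. Tried on its own members, each left out in turn, the median of the others misses the calculated barrier by 1.1 kcal/mol on the mean; 88% of these estimates lie within two kcal/mol. For this reaction the estimate, the median of the other members, is 18.0 kcal/mol. This reaction's own calculation finds a barrier of 16.4 kcal/mol. This reaction's barrier falls at the lower edge of the span of eight of ten of the card's barriers, within 0.1 kcal/mol of that end. At 1.6 kcal/mol too high, the estimate's miss is larger than the card's mean error of 1.1 kcal/mol. At the saddle point, eight of ten of the card's reactions show N2-C8 at 2.20 Å to 2.25 Å; estimate 2.23 Å, calculation 2.20 Å; eight of ten of the card's reactions show N5-C7 at 2.10 Å to 2.16 Å; estimate 2.12 Å, calculation 2.16 Å. Of the two forming bonds, estimate and calculation have the same one as the longer: N2-C8.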